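`C[C@H]1N[C@H:5]1[C@@H:9]1[O:6][CH2:3]1`

Notes on this fragmentation. Two three-membered rings, joined by one bond. The aziridine ring holds the nitrogen, a carbon bearing the methyl group, and C5, and the nitrogen is bonded directly to C5. C5 also carries H5 and the link to C9. C9 belongs to the epoxide ring, which O6 and the methylene carbon C3 close.

The reaction as drawn: `C[C@H]1N[C@H:5]1[C@@H:9]1[O:6][CH2:3]1>>C[C@H]1N[C:5]1=[CH2:9].[O:6]=[CH2:3]`.

Reading the two sides against each other: C9-H5 forms, while C5-H5, C9-C3 and C9-O6 break. One bond forms and three break. C5-C9 rises to a double bond. C3-O6 rises to a double bond as well. H5 moves from C5 to C9, and O6 and C3 leave as `C=O`.

From the structures alone, what would one expect? The forecaster reasoned that strong bonds would break here with little compensating bond formation until late, so it expected a very demanding step. The forecaster argued that C9-O6 would be the weaker and more polar of the two ring bonds, so it expected that bond to change before C5-H5. It expected the stretching to leave C9 electron-deficient and to pull H5 across from C5. The hydrogen transfer and the C9-C3 cleavage would complete afterward. The forecaster concluded that the path would run in two stages. The forecaster judged that the transition state would be central, with much bond breaking and H5 only part way over.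

Conventions for my later self: barriers are counted from the minimum at the reactant end of the path; unless something else is named they are given in electronic energy, in the gas phase, at B3LYP-D3(BJ)/def2-SVP. Also, bond orders are Wiberg bond orders in the IAO basis.

Now the path. Look at H5 and the C9-O6 bond: at 1% of the stretch of the path in which the bonds change the electronic energy at B3LYP-D3(BJ)/def2-SVP in the gas phase is 25.2 kcal/mol above the minimum at the reactant end of the path, with C9-H5 at 2.04 Å (bond order 0.02), C5-H5 at 1.10 Å (0.89), C9-C3 at 1.46 Å (1.00), C9-O6 at 1.82 Å (0.78).

Where does the transition state lie? The transition state comes at 36% of the stretch of the path in which the bonds change. The blind forecast that the transition state would be central holds: the four forming and breaking bonds have made 49% of their change in bond order at the transition state, on average: by that measure (under 40% early, over 60% late) it is central; where it lies on the way, in per cent of the stretch, is another measure.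

How high is that point? With the same geometries, the calculation arrives at a barrier in electronic energy above the minimum at the reactant end of the path at ωB97M-V/def2-TZVP//B3LYP-D3(BJ)/def2-SVP in the gas phase that comes to 79.3 kcal/mol. The path's own profile has a barrier in electronic energy above the minimum at the reactant end of the path at B3LYP-D3(BJ)/def2-SVP in the gas phase that comes to 74.5 kcal/mol. The blind forecast of 52.0 kcal/mol for the barrier in electronic energy above the minimum at the reactant end of the path at B3LYP-D3(BJ)/def2-SVP in the gas phase came out 22.5 kcal/mol too low.

Do C5-H5 and C9-H5 change together or one after the other? Along the path C5-H5 and C9-H5 change together. As for C9-O6 and C5-H5, the blind forecast that C9-O6 would change before C5-H5 along the path has the numbers leaning for it: they put C9-O6 ahead early on, though not by enough on every measure for a firm call.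

Where does C9-C3 stand against C9-O6? Along the path C9-C3 lags behind C9-O6.

And the shape of the path? The blind forecast that the path would run in two stages does not hold: the path has a single stage.

Back to C9-C3 and H5: at 76% of the stretch of the path in which the bonds change the electronic energy at B3LYP-D3(BJ)/def2-SVP in the gas phase is 44.2 kcal/mol above the minimum at the reactant end of the path, with C9-H5 at 1.10 Å (bond order 0.90), C5-H5 at 2.09 Å (0.02), C9-C3 at 1.81 Å (0.50), C9-O6 at 2.49 Å (0.04). The point at 76% of that stretch is not the path's end: its energy stands 35.6 kcal/mol above the minimum at the product end of the path. The step has a reaction energy in electronic energy between the minima at the two ends of the path at B3LYP-D3(BJ)/def2-SVP in the gas phase that comes to 8.6 kcal/mol.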